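`[N-:9]=[N+:8]=[O:1].CC[C:2]#[C:7]C(C)=O`

The ring in which the bonds change has five atoms, O1, N8, N9, C2 and C7, and all of them stand in this step as drawn: `[N-:9]=[N+:8]=[O:1].CC[C:2]#[C:7]C(C)=O>>CC[c:2]1[n:9][n:8][o:1][c:7]1C(C)=O`. As drawn, from left to right, this step is a 1,3-dipolar cycloaddition of nitrous oxide to an alkyne.

The left side holds two separate molecules. The first, `[N-:9]=[N+:8]=[O:1]`, is nitrous oxide, an open chain of three atoms with N8 in the middle, a negative formal charge on N9 and a positive formal charge on N8. The second, `CC[C:2]#[C:7]C(C)=O`, is an open-chain ketone whose two alkyne carbons, C2 and C7, are joined by a triple bond. The right side holds one molecule, `CC[c:2]1[n:9][n:8][o:1][c:7]1C(C)=O`, a five-membered ring of two carbons, two nitrogens and one oxygen, drawn with no formal charges. Two bonds are new on this side. O1-C7 forms at the alkyne carbon that carries the acetyl group, and N9-C2 forms at the alkyne carbon that carries the ethyl group. These two bonds join the ends of the three-atom chain to the two alkyne carbons. No atom leaves, and no link between two atoms is gone.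

Throughout this class two molecules become one; the level is B3LYP-D3(BJ)/def2-SVP in the gas phase, for geometries and harmonic frequencies too; a reaction energy here is the product side's energy less the reactant side's, taken between the separate, relaxed molecules of the two sides. This step's reaction energy is -46.1 kcal/mol in electronic energy and -42.7 kcal/mol with zero-point energy: a correction of +3.4 kcal/mol. Joining two molecules into one turns part of their free motion into vibrations; each vibration holds zero-point energy even at absolute zero, and the product side carries more of that energy. Over 22,029 computed steps of every class in which two molecules become one (up to 28 non-hydrogen atoms), around a median of +4.5 kcal/mol, four in five of the corrections lie from +3.4 kcal/mol to +5.6 kcal/mol; for a similar step of a class not counted here: add 4.5 kcal/mol to its electronic reaction energy; margin 1.1 kcal/mol. That margin comes from the classes counted, most of them cycloadditions, and holds less often outside them. Narrowed to this class (56 counted steps) the median correction is +3.5 kcal/mol and four in five fall between +3.2 kcal/mol and +3.9 kcal/mol; this step lies inside that range. With the class known, add 3.5 kcal/mol to a further step's electronic reaction energy to get the one with zero-point energy, with a margin of 0.4 kcal/mol, as far as that range reaches from the median; the margins told here describe the correction's spread, not the reaction energy's accuracy. For this step the coarser estimate is -41.6 kcal/mol, the computed value -42.7 kcal/mol: 1.1 kcal/mol away, inside the coarser rule's margin of 1.1 kcal/mol. The class's rule yields -46.1 kcal/mol plus 3.5 kcal/mol, that is -42.6 kcal/mol, and leaves 0.1 kcal/mol to the computed -42.7 kcal/mol: inside the class's margin of 0.4 kcal/mol; of the two the class's rule lands nearer.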